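We write the reaction on the board and take it slowly: `C[N:4](C)[CH:9](O)[N:5](N)[OH:3]>>C[N:4](C)[N:5](N)[CH:9](O)[OH:3]`. Seeing these structures, the forecaster pictured a concerted exchange in which N4 would move from C9 to N5 and O3 would move from N5 to C9 across a ring of four atoms.

Let us read the drawing before we go on. C9 carries a hydroxyl group and N4 with its two methyl groups. C9 is also bonded to N5, and N5 carries an amino group and O3. C9-N4 breaks, N5-O3 breaks, N5-N4 forms and C9-O3 forms.

Now we follow the forecaster's reasoning. The forecaster reasoned that the step would resemble a displacement at N5 by the lone pair of N4. It reasoned that the two methyl groups would make N4 a good nucleophile. It expected C9 to recapture the displaced hydroxyl. The forecaster argued that the weak nitrogen-oxygen bond would lower the cost of the exchange. Against that, the forecaster expected poor orbital overlap in the four-center geometry. The barrier should come out above a typical proton transfer and beneath a simple bond homolysis. The forecaster guessed one figure between those two marks. With two bonds breaking and two forming in a coupled way, the forecaster expected the transition state to sit near the middle of the exchange. At that point C9-N4 should be stretched and N5-N4 should still be long. The forecaster guessed a length for each of the two.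

We turn to the calculation. What follows is electronic energy at ωB97M-V/def2-TZVP on geometries from B3LYP-D3(BJ)/def2-SVP in the gas phase wherever nothing else is named, with each barrier counted from the minimum at the reactant end of the path. How high is the climb? In the calculation, keeping the structures of the saddle point and of the minima on both sides as B3LYP-D3(BJ)/def2-SVP gave them, the barrier in electronic energy above the minimum at the reactant end of the path in the gas phase is 67.9 kcal/mol at B3LYP-D3(BJ)/def2-SVP, 78.1 kcal/mol at M06-2X/def2-TZVP and 75.7 kcal/mol at ωB97M-V/def2-TZVP. The blind forecast of 38.0 kcal/mol for the barrier in electronic energy above the minimum at the reactant end of the path at ωB97M-V/def2-TZVP//B3LYP-D3(BJ)/def2-SVP in the gas phase lies 37.7 kcal/mol under the calculated value. For the step as a whole, the calculation arrives at a reaction energy of -13.4 kcal/mol in electronic energy between the minima at the two ends of the path at ωB97M-V/def2-TZVP//B3LYP-D3(BJ)/def2-SVP in the gas phase.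

Our ring of four atoms comes next. The optimised structures give a C9-N4 distance of 1.43 Å at the reactant end of the path and a C9-N4 distance of 1.91 Å at the transition state. The forecast of 1.95 Å for C9-N4 is 0.04 Å longer than the calculated value and counts as a hit. On the nitrogen side, we write down an N5-N4 distance of 1.41 Å at the product end of the path and an N5-N4 distance of 2.30 Å at the transition state. The forecast of 2.00 Å for N5-N4 is 0.30 Å shorter than the calculated value. The oxygen has two bonds to account for on the board. We note an N5-O3 distance of 1.43 Å at the reactant end of the path and an N5-O3 distance of 2.12 Å at the transition state. At carbon we note a C9-O3 distance of 1.88 Å and a C9-O3 distance of 1.36 Å at the product end of the path.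

From distances we move to the electrons. The bond orders are of Wiberg's kind, in the IAO basis and the charges are IAO charges, at B3LYP-D3(BJ)/def2-SVP. For the two breaking bonds, the bond order of C9-N4 at the transition state, 0.43, is larger than that of N5-O3, 0.24. For the two forming bonds, the bond order of N5-N4 at the transition state, 0.20, is smaller than that of C9-O3, 0.37. On oxygen the calculation has O3 with a charge of -0.47 e at the reactant end of the path and O3 with a charge of -0.68 e at the transition state. On the amine nitrogen we write N4 with a charge of -0.25 e at the reactant end of the path and N4 with a charge of -0.36 e at the transition state.

What motion carries the atoms across? The saddle point has a single imaginary frequency of 873i cm-1. In that mode, C9-N4 makes up 47% of the stretching of the four forming and breaking bonds in the imaginary mode, and C9-O3 makes up 46% of the stretching of the four forming and breaking bonds in the imaginary mode. For the other two, N5-O3 makes up 4% of the stretching of the four forming and breaking bonds in the imaginary mode, and N5-N4 makes up 3% of the stretching of the four forming and breaking bonds in the imaginary mode.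

How far has each bond come? N5-O3 has made 77% of its change in bond order at the transition state, and C9-N4 has made 59% of its change in bond order. On the forming side, C9-O3 has made 35% of its change in bond order, and N5-N4 has made 17% of its change in bond order. On average the four forming and breaking bonds stand at 47% of their change in bond order. The blind forecast that the transition state would be central holds: the transition state is central.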